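`c1ccc([N+:5](=[CH2:7])[O-:8])cc1.CO[CH:3]=[CH2:9]`

A phenyl group sits on N5 of the nitrone `c1ccc([N+:5](=[CH2:7])[O-:8])cc1`, between the methylene carbon C7 and the oxygen O8, and a methoxy group sits on C3 of the alkene `CO[CH:3]=[CH2:9]`, whose other end, C9, is a methylene carbon; the product as drawn is `CO[C@H:3]1[O:8][N:5](c2ccccc2)[CH2:7][CH2:9]1`. As drawn, from left to right, this step is a 1,3-dipolar cycloaddition of a nitrone to an alkene. In the nitrone, N5 carries the formal positive charge and O8 the formal negative charge, and N5 is joined to C7 by a double bond. C3 bears one hydrogen and C9 bears two. Two bonds form, C7-C9 and O8-C3. C7-N5 drops to a single bond, and C9-C3 drops to a single bond. Both formal charges are gone in the product, a ring of five atoms running C3, O8, N5, C7, C9. In that ring C3 is bonded to two oxygens, O8 and the methoxy oxygen, and it is drawn as a stereocentre with one defined configuration. A solvent model enters by single points alone, on the geometries optimised in the gas phase; every barrier is taken from the separated molecules; one level serves throughout, B3LYP-D3(BJ)/def2-SVP, and the energies are electronic. This step's barrier stands at 4.5 kcal/mol in a conductor-like polarizable continuum model of acetonitrile and at 3.7 kcal/mol in the SMD (solvation model based on density) continuum model of acetonitrile; the shift with the change of model is -0.8 kcal/mol. Taking the 513 counted steps of the class together, the median of the shifts is -0.6 kcal/mol, and -1.0 kcal/mol to -0.1 kcal/mol is the span of eight in ten; this step belongs to those counted and lies within that span. With a further step of the class in view, take 0.6 kcal/mol off the value in the conductor-like model of acetonitrile, and the result estimates that step's barrier in the SMD model of acetonitrile, plus or minus 0.5 kcal/mol, the span's greatest distance from the median; that margin is on the change of model alone; more than half of the median shift is margin here (0.5 kcal/mol of 0.6 kcal/mol): the direction carries to a further step, the size much less so. On the present step 4.5 kcal/mol less 0.6 kcal/mol comes out at 3.9 kcal/mol; the barrier computed in the SMD model of acetonitrile is 3.7 kcal/mol; the gap, 0.2 kcal/mol, lies inside the margin; the barrier in the conductor-like model of acetonitrile, left as it is, lies 0.8 kcal/mol from the value computed in the SMD model of acetonitrile.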